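Which way round does this azide add to this alkene, and how high is the barrier each way?

Let us begin with what stands in the drawings, before any energy comes in. The azide is `Fc1ccc([N:5]=[N+:4]=[N-:2])cc1`. Its three nitrogens form a chain: N5 carries the fluorophenyl ring, N4 sits in the middle, and N2 is the bare terminal nitrogen. The alkene is `C/[CH:1]=[CH:3]/[N+](=O)[O-]`. Its double bond joins C1 and C3. C1 carries the methyl group, C3 carries the nitro group, and the two groups stand trans across the double bond.

Two new bonds have to form, one at each end of the azide, and the two alkene carbons can meet those ends in two ways. One way bonds N5 to C3 and N2 to C1: `Fc1ccc([N:5]=[N+:4]=[N-:2])cc1.C/[CH:1]=[CH:3]/[N+](=O)[O-]>>C[C@H:1]1[N:2]=[N:4][N:5](c2ccc(F)cc2)[C@@H:3]1[N+](=O)[O-]`. The product is a ring of five atoms with the nitro-bearing carbon attached to the aryl-bearing nitrogen, `C[C@H:1]1[N:2]=[N:4][N:5](c2ccc(F)cc2)[C@@H:3]1[N+](=O)[O-]`, and this route goes by the name nitro-bearing carbon at substituted nitrogen path. The other way bonds N5 to C1 and N2 to C3. Here the nitro-bearing carbon ends up attached to the terminal nitrogen of the azide, `C[C@H]1[C@H]([N+](=O)[O-])N=NN1c1ccc(F)cc1`, and this route goes by the name nitro-bearing carbon at terminal nitrogen path.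

What should one expect from the structures alone? A blind forecaster reasoned that N5 would be the nucleophilic end of the azide, with the aryl ring feeding density into it. It reasoned that the nitro group on C3 would pull the empty orbital onto C1, and that C1 would be the carbon wanting electrons. The forecaster judged that N5 against C3 would be a mismatched pairing, and that it would also put the aryl ring and the nitro group in one corner of the new ring. It thought that the methyl group would slightly dampen C1 by donation, and that this should temper the preference. The forecaster expected that the nitro-bearing carbon at terminal nitrogen path would have the lower barrier, and it guessed a figure for the gap between the two.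

Unless the sentence names something else, read every energy as electronic energy at ωB97M-V/def2-TZVP on geometries from B3LYP-D3(BJ)/def2-SVP in the gas phase and every barrier as measured from the separated molecules. The blind forecast that the nitro-bearing carbon at terminal nitrogen path would have the lower barrier holds: the barrier in electronic energy above the separated molecules at ωB97M-V/def2-TZVP//B3LYP-D3(BJ)/def2-SVP in the gas phase on the nitro-bearing carbon at terminal nitrogen path, 16.1 kcal/mol, is lower than that on the nitro-bearing carbon at substituted nitrogen path, 18.7 kcal/mol. Turning to the size of that gap, the blind forecast of 3.0 kcal/mol for the gap by which the nitro-bearing carbon at terminal nitrogen path would lie below the other, both barriers taken in electronic energy above the separated molecules at ωB97M-V/def2-TZVP//B3LYP-D3(BJ)/def2-SVP in the gas phase, came out 0.4 kcal/mol too large, which counts as a hit. Set side by side, the barrier in electronic energy above the separated molecules at ωB97M-V/def2-TZVP//B3LYP-D3(BJ)/def2-SVP in the gas phase of the nitro-bearing carbon at terminal nitrogen path lies 2.6 kcal/mol below that of the nitro-bearing carbon at substituted nitrogen path. The nitro-bearing carbon at terminal nitrogen path is favoured over the nitro-bearing carbon at substituted nitrogen path, of the paths computed.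

Now let us walk up to each saddle point and ask what the forming bonds look like there. The calculation has the reacting atoms of the nitro-bearing carbon at substituted nitrogen path in a ring of five atoms at the transition state. Here N2-C1 at the transition state of the nitro-bearing carbon at substituted nitrogen path, 2.02 Å, is shorter than N5-C3, 2.13 Å. Across on the other route, N5-C1 at the transition state of the nitro-bearing carbon at terminal nitrogen path, 2.03 Å, is shorter than N2-C3, 2.18 Å.

Next, how far have these bonds come? The bond orders are of Wiberg's kind, in the IAO basis, at B3LYP-D3(BJ)/def2-SVP. The transition state is early in both paths. The two paths are about the same in the mean share of their change in bond order that the two forming bonds have made and the synchronicity, all at the transition state.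

Past the saddle points stand the two rings, and the calculation compares them as well: the reaction energy in electronic energy between the separate, relaxed molecules of the two sides at ωB97M-V/def2-TZVP//B3LYP-D3(BJ)/def2-SVP in the gas phase on the nitro-bearing carbon at terminal nitrogen path, -27.5 kcal/mol, is higher than that on the nitro-bearing carbon at substituted nitrogen path, -31.0 kcal/mol.

Last comes a second pair of barriers, one for each route. One of them is a 12.4 kcal/mol barrier in electronic energy above the separated molecules at B3LYP-D3(BJ)/def2-SVP in the gas phase on the nitro-bearing carbon at substituted nitrogen path. The other is an 11.4 kcal/mol barrier in electronic energy above the separated molecules at B3LYP-D3(BJ)/def2-SVP in the gas phase on the nitro-bearing carbon at terminal nitrogen path.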